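`C[C:9]1=[CH:4][CH2:10][S:1](=O)(=O)[CH2:2][CH:5]=[C:6]1c1ccco1`

The bonds to name are C10-S1 and C2-S1: both have to break in `C[C:9]1=[CH:4][CH2:10][S:1](=O)(=O)[CH2:2][CH:5]=[C:6]1c1ccco1>>C/[C:9]([CH:4]=[CH2:10])=[C:6](\c1ccco1)[CH:5]=[CH2:2].O=[S:1]=O`. As drawn, from left to right, this step is a cheletropic loss of sulfur dioxide from a 2,7-dihydrothiepine 1,1-dioxide to a hexa-1,3,5-triene whose middle double bond is cis along the chain. In the triene that forms, the chain runs cis through the middle double bond, so the two other groups on that bond, one of them a methyl group, stand cis to each other; whether the bond is labelled E or Z depends only on the priority ranks of its groups.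

What do you have on the left? The reactant is a seven-membered ring of six carbons and one sulfur, with two double bonds in it. S1 carries two oxygens and is bonded to two methylene carbons, C10 and C2. C10 is bonded to C4 and C2 to C5, and each of C4 and C5 carries one hydrogen. The ring double bonds are C4-C9 and C5-C6, and a single bond, C9-C6, links them. Which groups does the ring carry? C9 bears a methyl group, and C6 bears a furan ring, attached through the carbon next to the furan oxygen.

What do you have on the right? Two molecules. One is sulfur dioxide, made of S1 and its two oxygens. The other is an open chain of six carbons in the sequence C2, C5, C6, C9, C4, C10, and its two ends, C2 and C10, are methylene ends of vinyl groups. Is any new pair of atoms joined? No: each carbon-carbon bond of the chain is already drawn in the ring, and what changes is its order. C10-C4 rises to a double bond, and so do C5-C2 and C9-C6. C4-C9 drops to a single bond, and so does C6-C5.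

One set of geometries, optimised at B3LYP-D3(BJ)/def2-SVP, serves both levels; by reaction energy is meant the difference between the separate, relaxed molecules of the two sides; all energies are electronic energies in the gas phase. From B3LYP/def2-SVP to B3LYP-D3(BJ)/def2-SVP this step's reaction energy goes from 9.4 kcal/mol to 17.9 kcal/mol: the reaction energy shifts by +8.5 kcal/mol. For this class (137 counted steps), the shift has a median of +8.9 kcal/mol, eight of ten from +8.4 kcal/mol to +9.9 kcal/mol; among those counted, this step lies inside that span. As to a further step of the class, the estimate of the reaction energy at B3LYP-D3(BJ)/def2-SVP is the value at B3LYP/def2-SVP plus 8.9 kcal/mol; the margin is 1.0 kcal/mol, that span's farthest reach from its median; it is the shift's spread that the margin measures: how near either level comes to the true value is another matter. Applied to this step, the rule turns 9.4 kcal/mol into 18.3 kcal/mol (plus 8.9 kcal/mol); at B3LYP-D3(BJ)/def2-SVP the calculation gives 17.9 kcal/mol, 0.4 kcal/mol away, inside the margin. This step's reaction energy is better taken from ωB97M-V/def2-TZVP, which on the same geometries gives +25.7 kcal/mol.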